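In the reaction `C(=C\C1=CC[C@H]2C(C)(CCC[C@]2(C)[C@H]1[CH:8]=[O:4])C)/C=C/C(OC)=O.C1(=C(N([C:9]N1C)C)C)C.CO>>C1(CCC[C@@]2(C)[C@H]1CC=C([C@@H]2[C@H:8]([O-:4])[c:9]1n(C)c(C)c(C)[n+]1C)/C=C/C=C/C(OC)=O)(C)C.CO`, one new bond has to be made, C8-C9, and nothing is drawn as broken. C8-O4 turns into a single bond. What happens here is an addition of an N-heterocyclic carbene to an aldehyde, with methanol beside the oxygen.

C8 is the aldehyde carbon. It bears one hydrogen and O4, and it is bonded to a ring carbon whose two ring neighbours are an alkene carbon, which carries the chain with the methyl ester, and a quaternary carbon with a methyl group. The tetramethylimidazolylidene is a five-membered ring with two nitrogens, each bearing a methyl group. C9 is the ring carbon bonded to both nitrogens. In the product, O4 carries a formal negative charge, a ring nitrogen carries a formal positive charge, and C8 bears hydrogen, O4, C9 and the ring carbon. The methanol is drawn the same on both sides.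

With these groups on both carbons, how close do C8 and C9 come at the transition state, and what do the two bonds look like there? The saddle point has C8-C9 at 2.30 Å in the transition structure, and the product has a C8-C9 distance of 1.52 Å in the path's last minimum. Wiberg bond orders come from GFN2-xTB. At the saddle point the computation yields a bond order of 0.26 for C8-C9 in the transition structure. Beside it stands a bond order of 1.68 for C8-O4.

What is the barrier, and how do the two sides of the step compare in energy? The zero is the reactant-side minimum, in gas-phase electronic energy; at the start of the path the molecules lie together as a single complex. The neural network potential OrbMol v2 produced the coordinates and energies. The potential aims to copy ωB97M-V in def2-TZVPD. A small network taught on like steps at the potential's target DFT level adjusted the electronic energies and left the geometries unchanged. This step has a barrier of 13.2 kcal/mol. As a whole it comes to a reaction energy of -5.8 kcal/mol from one end of the path to the other, where the products remain together as one complex. The barrier counts from one conformer and arrangement of the partners, and a lower one may exist. The drawing leaves out a hydrogen bond from a hydroxyl hydrogen of the methanol to O4, present at the saddle point and at the end.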